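`C[C@:3]1(c2cccnc2)[CH:2]=[CH:6][C:8]1=O`

Bonds to make and break, read off the drawing: C8-C3 is the one bond that breaks in `C[C@:3]1(c2cccnc2)[CH:2]=[CH:6][C:8]1=O>>C/[C:3](c1cccnc1)=[CH:2]\[CH:6]=[C:8]=O`. The step drawn here, read from left to right, is an electrocyclic ring opening of a cyclobutenone to a vinylketene. The molecule on the left is a four-membered carbocycle holding a ketone and one ring double bond, with a pyridine ring attached as a substituent. On the right stands an open chain that ends in a ketene unit, and the pyridine ring is now a substituent on an alkene carbon. Nothing forms between atoms that were unbonded on the left. C8-C3 is lost, so the four-membered ring opens. C2-C3 rises to a double bond, C8-C6 rises to a double bond, and C6-C2 drops to a single bond. C3 bears the methyl group and the pyridine ring, which is bonded through the ring carbon one atom removed from the ring nitrogen. On the left C3 is a quaternary stereocentre; on the right it is an alkene carbon, and that stereocentre is gone. As drawn, the C2-C3 double bond has the methyl group cis to C6 and the pyridine ring trans to it. C2 and C6 each bear a hydrogen. C8 bears the oxygen: a ring ketone carbon on the left, the central carbon of the ketene unit on the right. The two reaction energies told here are taken between the minima at the two ends of the path, as the product side's energy less the reactant side's; in this class one molecule becomes another; everything here is at B3LYP-D3(BJ)/def2-SVP in the gas phase, the geometries and harmonic frequencies too; free energies are for ideal gases at 298.15 K, each species at 1 atm. This step has an electronic reaction energy of -7.8 kcal/mol; in free energy it stands at -9.5 kcal/mol: a correction of -1.7 kcal/mol. By itself the entropy term is -1.4 kcal/mol: no molecule is gained or lost, so little free motion is traded for vibration or back; zero-point energy and thermal enthalpy make up the other -0.3 kcal/mol of the correction. Class aside, over 550 computed steps in which one molecule becomes another, none larger than 23 non-hydrogen atoms, the median of the corrections is +0.7 kcal/mol and four in five fall between -1.8 kcal/mol and +3.6 kcal/mol; for any such step of a class not counted here: add 0.7 kcal/mol to its electronic reaction energy; margin 2.9 kcal/mol. The 127 steps counted for this class have their median correction at -1.6 kcal/mol, and four in five of the corrections lie between -2.4 kcal/mol and -0.8 kcal/mol; the step told here stands inside that range. Knowing the class sharpens the estimate: take 1.6 kcal/mol off the electronic reaction energy of a further step to reach the one in free energy, margin 0.8 kcal/mol (how far that range reaches from its median); both margins are on the correction between the two kinds of energy, neither on the level's own error. For this step the count of molecules alone leads to -7.1 kcal/mol, the calculation to -9.5 kcal/mol: a gap of 2.4 kcal/mol, inside the count's margin of 2.9 kcal/mol. The class's rule yields -7.8 kcal/mol less 1.6 kcal/mol, that is -9.4 kcal/mol, and leaves 0.1 kcal/mol to the computed -9.5 kcal/mol: inside the class's margin of 0.8 kcal/mol; here the class's rule comes nearer.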